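`C[C@H:8]1[CH:1]=[CH:3][CH2:9][N:4]=[N:5]1>>C/[CH:8]=[CH:1]\[CH:3]=[CH2:9].[N:4]#[N:5]`

`O=C(C(F)(F)F)[C@H:8]1[CH:1]=[CH:3][CH2:9][N:4]=[N:5]1>>O=C(C(F)(F)F)/[CH:8]=[CH:1]\[CH:3]=[CH2:9].[N:4]#[N:5]`

The two reactions shown share their class: either one, taken from left to right as drawn, is a retro-Diels-Alder loss of dinitrogen from a 3,6-dihydropyridazine to a diene.

One group separates these two reactions: the methyl member carries a methyl group on C8, and the trifluoroacetyl member carries a trifluoroacetyl group on that same carbon, attached through its carbonyl carbon. On the left-hand side of each reaction stands one molecule, a six-membered ring of C8, C1, C3, C9, N4 and N5. C8 and C9 are the two ring carbons bonded to nitrogen, C1 and C3 are joined by a double bond, and N4 and N5 by another. On the right-hand side stand two molecules: an open-chain diene running C8, C1, C3, C9, with C9 as its methylene end, and dinitrogen. The bond changes are the same in both members. C8-N5 and C9-N4 break, and the ring is gone. C1-C3 drops to a single bond. C8-C1 rises to a double bond, and so does C3-C9. N4-N5 rises to a triple bond. The changed group sits directly on C8, one of the atoms whose bonds change: on the left on a ring carbon bonded to N5, on the right on the diene carbon at the opposite end from the methylene.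

Lower means further towards the negative; at 1.0 kcal/mol or less apart, two reaction energies are too close to call; neither the kind of energy nor the level changes: each number is an electronic reaction energy at B3LYP-D3(BJ)/def2-SVP; one definition serves both members: right-hand side less left-hand side, taken between the separate, relaxed molecules of the two sides; structures are not part of the comparison: reactants and products are the gas-phase ones in both media.

Taken in the gas phase, the reaction energy is -33.0 kcal/mol in the methyl member's case and -38.1 kcal/mol in the trifluoroacetyl member's; the difference comes to 5.1 kcal/mol, and the lower value belongs to the trifluoroacetyl member.

The reaction energies in a conductor-like polarizable continuum model of toluene are -31.2 kcal/mol (the methyl member) and -37.0 kcal/mol (the trifluoroacetyl member); the two differ by 5.8 kcal/mol, with the trifluoroacetyl member the lower.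

The difference, the trifluoroacetyl member's reaction energy less the methyl member's, is what a formal exchange would cost or give: the trifluoroacetyl member's reaction forwards together with the methyl member's backwards.

As the medium changes, the methyl member's reaction energy shifts by +1.8 kcal/mol, the trifluoroacetyl member's by +1.1 kcal/mol; with its sign, the difference is -5.1 kcal/mol before and -5.8 kcal/mol after the change, 0.7 kcal/mol apart.

In this class, where 315 pairs of 253 reactions are counted, by size, reaction energies shift by 1.7 kcal/mol in the median and differences change by 0.2 kcal/mol; eight in ten differences change by no more than 0.4 kcal/mol; a lower member is named in the gas phase in 240 pairs; in the conductor-like model of toluene that member stays lower in 233, gives way in none, and the call is too close in 7; that count includes this pair.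

In the case of one more pair from this class, take the difference as it stands in the gas phase and use that value in the conductor-like model of toluene: eight pairs out of ten stay within 0.4 kcal/mol; the ranking is kept in 233 of 240 ranked pairs; single reaction energies are shifted at least twice as much, 1.7 kcal/mol against 0.2 kcal/mol in the median; whether the continuum model is right in itself, these counts do not say.

This pair: a change of 0.7 kcal/mol in the difference, outside the 0.4 kcal/mol that covers eight pairs in ten; the trifluoroacetyl member stays the lower member, in the gas phase and in the conductor-like model of toluene.

How often such an estimate holds was counted on some computed cases of the class; for further cases it may hold less often.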